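Look at the bonds that have to be made and broken, label by label, in this reaction: `CCC[C:5]1=[C:9](C(C)(C)C)[O:3][C:2](=[O:7])[C:6]1=[O:1]>>CCC[C:5]([C:9](C(C)(C)C)=[O:3])=[C:6]=[O:1].[C-:2]#[O+:7]`. As drawn, from left to right, this step is a loss of carbon monoxide from a furan-2,3-dione to an alpha-oxoketene.

What do you have on the left? The furan-2,3-dione `CCC[C:5]1=[C:9](C(C)(C)C)[O:3][C:2](=[O:7])[C:6]1=[O:1]` is a five-membered ring of C5, C9, O3, C2 and C6. You will find O7 doubly bonded to C2 and O1 doubly bonded to C6, two neighbouring carbonyl groups in the ring, while C5 and C9 share the ring's carbon-carbon double bond. C5 carries a propyl chain and C9 a tert-butyl group.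

Which bonds go? There are two: O3-C2 breaks and C2-C6 breaks. These are both of C2's ring bonds, and C2 leaves with O7 attached. Does any pair of atoms become newly bonded? No, every bond on the right joins atoms that are already neighbours on the left.

Now follow the bonds that stay. O3-C9 rises to a double bond, and C5-C9 drops to a single bond. C6-C5 rises to a double bond. C2-O7 rises to a triple bond.

What stands on the right? One product is the open-chain alpha-oxoketene `CCC[C:5](=[C:6]=[O:1])[C:9](=[O:3])C(C)(C)C`, with C9 as its ketone carbon and C5, C6 and O1 as its ketene unit. The other is carbon monoxide, `[C-:2]#[O+:7]`, made up of C2 and O7.

Geometries, harmonic frequencies and energies are all computed at B3LYP-D3(BJ)/def2-SVP in the gas phase; a reaction energy here is the product side's energy less the reactant side's, taken between the separate, relaxed molecules of the two sides; throughout this class one molecule becomes two; free energies are for ideal gases at 298.15 K, each species at 1 atm. This step's reaction energy is 21.9 kcal/mol in electronic energy and 6.6 kcal/mol in free energy: a correction of -15.3 kcal/mol. -12.6 kcal/mol is the entropy term by itself: splitting one molecule into two trades vibration for translation and rotation; zero-point energy and thermal enthalpy make up the other -2.7 kcal/mol of the correction. Leaving the class aside and counting all 8,144 computed steps in which one molecule becomes two, none larger than 24 non-hydrogen atoms, the corrections centre on a median of -15.1 kcal/mol, with four in five between -17.1 kcal/mol and -13.3 kcal/mol; a step of an unknown class can go by this: take 15.1 kcal/mol off its electronic reaction energy, give or take 2.0 kcal/mol. That margin comes from the steps counted, most of which lose a small molecule, and does not hold for every class: many steps that split a molecule take off about 18 kcal/mol. Within the class, over 350 counted steps, the correction has its median at -15.7 kcal/mol; -16.2 kcal/mol to -14.9 kcal/mol holds four of five; the step told here stands inside that range. The finer rule puts the reaction energy in free energy of a further step of the class at its electronic reaction energy less 15.7 kcal/mol, margin 0.8 kcal/mol, that range's farthest reach from its median; neither margin says how accurate a reaction energy is at this level: each measures the spread of the correction. For this step the coarser estimate is 6.8 kcal/mol, the computed value 6.6 kcal/mol: 0.2 kcal/mol away, inside the coarser rule's margin of 2.0 kcal/mol. The class's rule, worked likewise: 21.9 kcal/mol less 15.7 kcal/mol gives 6.2 kcal/mol, 0.4 kcal/mol from the computed 6.6 kcal/mol, inside the class's margin of 0.8 kcal/mol; of the two the rule by the count of molecules lands nearer.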